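`COc1cccc([C:6](=[O:5])[CH:9]=[C:2]=[O:7])c1.FC(F)(F)[CH:3]=[O:1]>>COc1cccc([C:6]2=[CH:9][C:2](=[O:7])[O:1][C@H:3](C(F)(F)F)[O:5]2)c1`

`COc1cccc([C:6](=[O:5])[CH:9]=[C:2]=[O:7])c1.C[CH:3]=[O:1]>>COc1cccc([C:6]2=[CH:9][C:2](=[O:7])[O:1][C@H:3](C)[O:5]2)c1`

Taken from left to right as drawn, each of the two reactions is a [4+2] cycloaddition of an alpha-oxoketene with a carbonyl compound to a 1,3-dioxin-4-one.

The two reactions differ at one position: the group on C3 is a trifluoromethyl group in the trifluoromethyl member and a methyl group in the methyl member. On the left-hand side of each reaction stand two separate molecules. One is the same in both members: an alpha-oxoketene in which C6 carries an aryl ring with a methoxy group, is double-bonded to O5 and is joined through C9 to the ketene carbon C2, itself double-bonded to O7. The other is an aldehyde with the carbonyl bond C3-O1: trifluoroacetaldehyde in the trifluoromethyl member, acetaldehyde in the methyl member. On the right-hand side of each reaction stands one molecule, with a six-membered ring of O1, C2, C9, C6, O5 and C3. Two new bonds close this ring: O5-C3 forms, and C2-O1 forms. No bond breaks as drawn. O5-C6 drops to a single bond, C9-C2 drops to a single bond, and C3-O1 drops to a single bond. C6-C9 rises to a double bond. The changed group stands directly on C3, an atom whose bonds change: on the left-hand side on the carbonyl carbon of the aldehyde, on the right-hand side on the ring carbon between O1 and O5.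

Structures are not part of the comparison: reactants and products are those optimised at B3LYP-D3(BJ)/def2-SVP for both levels; two reaction energies within 1.0 kcal/mol of each other are too close to call; otherwise the more negative one is named as the lower; neither the kind of energy nor the medium changes: each number is an electronic reaction energy in the gas phase; a reaction energy is, for both members, the difference between the separate, relaxed molecules of the two sides, left-hand side subtracted from right-hand side.

The trifluoromethyl member's reaction energy at B3LYP/def2-SVP amounts to -31.1 kcal/mol, the methyl member's to -29.1 kcal/mol; the trifluoromethyl member's reaction energy is the lower of the two, by 2.0 kcal/mol.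

At B3LYP-D3(BJ)/def2-SVP, -36.4 kcal/mol is computed as the reaction energy of the trifluoromethyl member, -34.1 kcal/mol as that of the methyl member; the trifluoromethyl member's reaction energy is the lower of the two, by 2.3 kcal/mol.

Subtracting the trifluoromethyl member's reaction energy from the methyl member's gives the energy of a formal exchange: the methyl member's reaction forwards, the trifluoromethyl member's backwards.

The trifluoromethyl member's reaction energy shifts by -5.3 kcal/mol between B3LYP/def2-SVP and B3LYP-D3(BJ)/def2-SVP; the methyl member's shifts by -5.0 kcal/mol; the difference between the two changes by 0.3 kcal/mol, from +2.0 kcal/mol to +2.3 kcal/mol.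

In this class, where 828 pairs of 470 reactions are counted, 0.5 kcal/mol is the median size of a difference's change, 5.6 kcal/mol that of a reaction energy's shift; in eight pairs out of ten the change is 1.1 kcal/mol or less; 572 pairs can be ranked at B3LYP/def2-SVP, and at B3LYP-D3(BJ)/def2-SVP the ranking is unchanged in 503, reversed in 1 and lost, as too close, in 68; this pair was itself counted for the class.

For a pair of the class that was not counted, take the difference as it stands at B3LYP/def2-SVP and use that value at B3LYP-D3(BJ)/def2-SVP: eight pairs out of ten stay within 1.1 kcal/mol; in 503 of the 572 ranked pairs the lower member stays the same; single reaction energies are shifted at least twice as much, 5.6 kcal/mol against 0.5 kcal/mol in the median; agreement between the two settings is counted; the accuracy of either level is a separate matter.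

This pair: a change of 0.3 kcal/mol in the difference, within the 1.1 kcal/mol that covers eight pairs in ten; at B3LYP/def2-SVP as at B3LYP-D3(BJ)/def2-SVP, the lower reaction energy belongs to the trifluoromethyl member.

How often such an estimate holds was counted on some computed cases of the class; for further cases it may hold less often.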